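`COc1ccc([CH:2]=[N+:8]=[N-:6])cc1.C[C:3]#[CH:4]`

Which atoms make up the ring in which the bonds change when this diazo compound meets this alkyne?

Five atoms make up that ring at the saddle point, linked round as C2, N8, N6, C4 and C3, and they belong to this reaction: `COc1ccc([CH:2]=[N+:8]=[N-:6])cc1.C[C:3]#[CH:4]>>COc1ccc([C@H:2]2[N:8]=[N:6][CH:4]=[C:3]2C)cc1`.

As drawn, from left to right, this step is a 1,3-dipolar cycloaddition of a diazo compound to an alkyne.

Let us take the two molecules in turn, reading only what the drawing gives us. The diazo compound carries its diazo group on C2. C2 bears one hydrogen and a benzene ring, and that benzene ring has a methoxy group para to C2. C2 is doubly bonded to N8, N8 is doubly bonded to N6, and N6 is the end of the chain. As drawn, N8 has a formal positive charge and N6 a formal negative charge. The chain C2, N8, N6 thus offers two end atoms, C2 and N6.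

The alkyne is a chain of three carbons. Its triple bond joins C3 and C4. C3 bears a methyl group and C4 bears a hydrogen, so the two ends of the triple bond differ. The reaction as drawn pairs them in one particular way: C3 meets C2, and C4 meets N6.

Now the bonds. Two bonds form: C2-C3 is one new bond and N6-C4 is the other. C2-N8 drops to a single bond. C3-C4 drops to a double bond.

What is new in the product is a five-membered ring of three carbons and two nitrogens, free of formal charges. In it C2 is a stereocentre that bears its hydrogen and the methoxy-substituted benzene ring, while C3 bears the methyl group and C4 its hydrogen.

Both barriers count from the separated molecules, at B3LYP-D3(BJ)/def2-SVP, with geometries and harmonic frequencies of that level, as ideal gases at 298.15 K and 1 atm each; in this class two molecules meet at the saddle point. Added here are the changes in zero-point energy and thermal enthalpy and the entropy term, which is minus the temperature times the change in entropy. A correction of +12.3 kcal/mol leads from 13.9 kcal/mol in electronic energy to 26.2 kcal/mol in free energy. By itself the entropy term is +11.7 kcal/mol: two molecules that moved freely are one unit at the saddle point, and that motion is now vibration. 227 reactions of the class are counted: their median correction is +12.8 kcal/mol, and four of five run from +11.6 kcal/mol to +14.4 kcal/mol; here it lies inside that range. For a further reaction of the class: its electronic barrier plus 12.8 kcal/mol, margin 1.6 kcal/mol: enough in at least four of five counted reactions. This reaction's own sum, 26.7 kcal/mol, misses the computed 26.2 kcal/mol by 0.5 kcal/mol: inside the margin.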